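In `Br/[CH:2]=[CH:5]\[CH2:8][O:1][CH:6]=[CH2:7]` an oxygen atom, O1, links a vinyl group, C6 and C7, to an allyl fragment made of C8, C5 and C2. The bromine sits on C2, the outer end of that allyl fragment, and every other reacting carbon carries hydrogen alone. On the way to `Br[C@H:2]([CH2:7][CH:6]=[O:1])[CH:5]=[CH2:8]` the bond C7-C2 forms and the bond O1-C8 breaks. C6-O1 rises to a double bond and C8-C5 rises to a double bond, while C7-C6 drops to a single bond and C5-C2 drops to a single bond. C2 ends as a stereocentre bearing bromine, and O1 ends in an aldehyde. At the transition state the reacting atoms form a ring of six atoms in the boat shape.

The forecaster reasoned that a boat path should lie somewhat above a chair path. It reasoned that bromine on C2 would add a small penalty, since it would draw electron density from the alkene that must attack C7, though casting that alkene as the nucleophile was probably a mistake, as C7 is the nucleophilic end of the vinyl ether. For the reaction energy the forecaster argued that the new carbonyl group should supply the driving force, and it thought that the loss of alkene substitution would moderate the release.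

One convention comes before any energy: what follows is electronic energy at ωB97M-V/def2-TZVP on geometries from B3LYP-D3(BJ)/def2-SVP in the gas phase wherever nothing else is named, with each barrier counted from the reactant at its lowest located minimum. For this saddle point the calculation finds a barrier of 42.2 kcal/mol in electronic energy above the reactant at its lowest located minimum at ωB97M-V/def2-TZVP//B3LYP-D3(BJ)/def2-SVP in the gas phase. The blind forecast of 35.0 kcal/mol for the barrier in electronic energy above the reactant at its lowest located minimum at ωB97M-V/def2-TZVP//B3LYP-D3(BJ)/def2-SVP in the gas phase was 7.2 kcal/mol too low. As to the balance between the two sides, the blind forecast of -15.0 kcal/mol for the reaction energy in electronic energy between the separate, relaxed molecules of the two sides at ωB97M-V/def2-TZVP//B3LYP-D3(BJ)/def2-SVP in the gas phase was 3.1 kcal/mol too high.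

The same saddle point carries other numbers once the kind of energy is changed. As a start, going from electronic energy to electronic energy with zero-point energy at B3LYP-D3(BJ)/def2-SVP in the gas phase lowers the barrier, counted from the reactant at its lowest located minimum, by 2.0 kcal/mol. Next, going from electronic energy to enthalpy at B3LYP-D3(BJ)/def2-SVP in the gas phase lowers the barrier, counted from the reactant at its lowest located minimum, by 2.2 kcal/mol. With the harmonic entropy included, going from electronic energy to free energy (harmonic, 1 atm) at B3LYP-D3(BJ)/def2-SVP in the gas phase lowers the barrier, counted from the reactant at its lowest located minimum, by 1.1 kcal/mol. The treatment of low modes after Grimme places the entropy of each vibration between that of a harmonic oscillator and that of a free rotor, closer to the rotor the softer the vibration, while zero-point energy and enthalpy stay harmonic. With it, going from electronic energy to free energy (low modes after Grimme, 1 atm) at B3LYP-D3(BJ)/def2-SVP in the gas phase lowers the barrier, counted from the reactant at its lowest located minimum, by 1.4 kcal/mol.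

The level of theory is the second variable, with the geometries left untouched: keeping the structures of the saddle point and of the minima on both sides as B3LYP-D3(BJ)/def2-SVP gave them, the barrier in electronic energy above the reactant at its lowest located minimum in the gas phase is 35.5 kcal/mol at B3LYP-D3(BJ)/def2-SVP, 36.7 kcal/mol at B3LYP/6-31G(d), 39.3 kcal/mol at PBE0-D3(BJ)/def2-SVP, 37.8 kcal/mol at PBE0-D3(BJ)/def2-TZVP and 42.2 kcal/mol at ωB97M-V/def2-TZVP. Back at the reference level, and with the standard state changed as well, the climb comes out as a barrier of 40.8 kcal/mol in free energy (low modes after Grimme, 1 M) above the reactant at its lowest located minimum at ωB97M-V/def2-TZVP//B3LYP-D3(BJ)/def2-SVP in the gas phase.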